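`C[N:9]1CN(O)[C:7]1=O.[CH:4]#[CH:1]`

At the saddle point the bonds change in a ring of four atoms: C7, C4, C1 and N9. Now the structures on either side of it. `C[N:9]1CN(O)[C:7]1=O` is a four-membered ring made of N9, a methylene carbon, the nitrogen with the hydroxyl group and the carbonyl carbon C7, and N9 carries a methyl group. Its partner `[CH:4]#[CH:1]` brings C1 and C4, joined by a triple bond. Two bonds form: C7-C4 is one new bond, N9-C1 the other. Each end of the triple bond gets a new partner that way. N9-C7 breaks, and C1-C4 is drawn as a double bond in the product. The hydroxyl nitrogen stays on C7, the methylene carbon stays on N9, and the carbonyl oxygen stays on C7. So the two carbons end up inserted between N9 and C7, and `CN1C=CC(=O)N(O)C1` is a six-membered ring.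

Geometry note: the saddle point and the minima on both sides were optimised at B3LYP-D3(BJ)/def2-SVP, and every other level here is a single point on those geometries. Two open questions for this one step. How high is the barrier? And how far apart are the numbers from one level to the next?

The level is B3LYP-D3(BJ)/def2-SVP in the gas phase and the energies are given in electronic energy, unless something else is named; a barrier is counted from the separated molecules. For this insertion the calculation gives a 48.5 kcal/mol barrier in electronic energy above the separated molecules at B3LYP-D3(BJ)/def2-SVP in the gas phase.

Next comes the single point that keeps the basis set of the geometry's level. It comes to a 54.3 kcal/mol barrier in electronic energy above the separated molecules at B3LYP/def2-SVP//B3LYP-D3(BJ)/def2-SVP in the gas phase. Set against B3LYP-D3(BJ)/def2-SVP, B3LYP/def2-SVP//B3LYP-D3(BJ)/def2-SVP raises the barrier, counted from the separated molecules, by 5.8 kcal/mol, both in electronic energy in the gas phase.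

Two further levels share one basis set, a different one from the geometry's. The first of them has a 54.2 kcal/mol barrier in electronic energy above the separated molecules at M06-2X/def2-TZVP//B3LYP-D3(BJ)/def2-SVP in the gas phase. Set against B3LYP-D3(BJ)/def2-SVP, M06-2X/def2-TZVP//B3LYP-D3(BJ)/def2-SVP raises the barrier, counted from the separated molecules, by 5.7 kcal/mol, both in electronic energy in the gas phase. The second of them has a 52.4 kcal/mol barrier in electronic energy above the separated molecules at ωB97M-V/def2-TZVP//B3LYP-D3(BJ)/def2-SVP in the gas phase. Set against B3LYP-D3(BJ)/def2-SVP, ωB97M-V/def2-TZVP//B3LYP-D3(BJ)/def2-SVP raises the barrier, counted from the separated molecules, by 4.0 kcal/mol, both in electronic energy in the gas phase.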